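Which bonds change in this step, and what can I carry over to a further one?

Start with what sits on the reacting atoms. In `[F:6][C:3][F:1]` the carbon C3 carries two fluorine atoms, F1 and F6, and no hydrogen, and these two bonds are all it has. In `CC(C)(c1cccc(F)c1)[C:2]#[CH:5]` the triple bond C5-C2 ends in a hydrogen on C5. At its other end, C2 is attached to a quaternary carbon bearing two methyl groups and a phenyl ring, and that ring has a fluorine meta to the quaternary carbon. The right side holds one molecule, `CC(C)(c1cccc(F)c1)[C:2]1=[CH:5][C@@:3]1([F:6])[F:1]`.

The step drawn here, read from left to right, is an addition of a singlet carbene to an alkyne (a cyclopropene forms).

Two bonds are new on the product side, C3-C5 and C3-C2, and both end at the same atom, C3. The atoms C2, C3 and C5 make up a ring of three. C5-C2 drops to a double bond, and that double bond lies inside the ring. No bond breaks. Counted at C3, the neighbours number two on the left and four on the right. C5 and C2 each have two neighbours on the left and three on the right. The formal charges are zero on both sides.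

The level is B3LYP-D3(BJ)/def2-SVP in the gas phase, for geometries and harmonic frequencies too; throughout this class two molecules become one; both reaction energies are taken between the separate, relaxed molecules of the two sides, the reactant side's energy being taken off the product side's. The correction of this step is +3.9 kcal/mol: its reaction energy is -57.8 kcal/mol in electronic energy and -53.9 kcal/mol with zero-point energy. Joining two molecules into one turns part of their free motion into vibrations; each vibration holds zero-point energy even at absolute zero, and the product side carries more of that energy. Across all classes, over 22,029 computed steps in which two molecules become one (none larger than 28 non-hydrogen atoms), the correction has a median of +4.5 kcal/mol, and four in five lie between +3.4 kcal/mol and +5.6 kcal/mol; so a step of no known class is estimated by its electronic reaction energy plus 4.5 kcal/mol, with 1.1 kcal/mol as the margin. That count is mostly of cycloadditions, though, and a whole class of any kind can lie outside its margin. Counting this class alone, 239 steps give a median correction of +3.7 kcal/mol, four in five between +3.4 kcal/mol and +3.9 kcal/mol; this step lies at the upper end of that range. Knowing the class sharpens the estimate: add 3.7 kcal/mol to the electronic reaction energy of a further step to reach the one with zero-point energy, margin 0.3 kcal/mol (how far that range reaches from its median); the two margins come from how far the corrections scatter; the error of the level itself is in neither. On this step the coarser rule gives -53.3 kcal/mol against -53.9 kcal/mol computed: 0.6 kcal/mol apart, inside the coarser rule's margin of 1.1 kcal/mol. With the class's median instead, -57.8 kcal/mol plus 3.7 kcal/mol makes -54.1 kcal/mol, 0.2 kcal/mol away from the computed -53.9 kcal/mol, inside the class's margin of 0.3 kcal/mol; of the two the class's rule lands nearer. B3LYP-D3(BJ)/def2-SVP puts this step's electronic reaction energy too low: on the same geometries ωB97M-V/def2-TZVP gives -51.0 kcal/mol.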